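For the step `CN(C)Cc1cnccc1Oc1ccc([S@:5]([CH2:7][CH:3]=[CH2:6])=[O:4])c(Cl)c1>>c1(Oc2cc(c([S:5][O:4][CH2:6][CH:3]=[CH2:7])cc2)Cl)ccncc1CN(C)C`, how high does the barrier lie, and how long are C6-O4 and C7-S5 at the saddle?

The forecaster could see the structures, the bonds that change, the level and the medium; it could see no number of the calculation. As drawn, the step is a [2,3]-sigmatropic shift of an allyl sulfoxide. In the reactant, S5 carries O4, C7 and the aryl ring, and C7 is joined to C3, which is double-bonded to C6. In the product, S5 is singly bonded to O4, O4 is bonded to C6, and C3-C7 is the double bond. C6-O4 forms and C7-S5 breaks, while S5-O4 drops to a single bond, C3-C7 turns into a double bond and C6-C3 falls to a single bond.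

The forecaster reasoned that a weak sulfur-carbon bond would ease the step. It also expected the allyl fragment to stabilise a delocalised transition state. The ortho chlorine should withdraw slightly, and the para oxygen should donate a little; the forecaster judged that these effects would roughly cancel. The forecaster assumed that the remote pyridine and dimethylaminomethyl groups would matter little. The forecaster argued that the gas phase would bring nothing to raise the barrier. For the geometry, the forecaster reasoned that the large radius of sulfur would allow C7-S5 a strong stretch. The forecaster pictured a transition state leaning toward the product, and it expected C6-O4 to stay long there.

Now the energies. Values are gas-phase electronic energy, counted from the path's first minimum. A neural network potential named OrbMol v2 yielded geometries and energies. For this step the calculation returns a 24.8 kcal/mol barrier. The blind guess of 21.0 kcal/mol for the barrier ended up 3.8 kcal/mol too low. The step carries a 2.2 kcal/mol reaction energy, between the two end minima. One starting conformer stands behind the barrier.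

Next comes the geometry. The bond orders are of Wiberg's kind, taken from GFN2-xTB. How far have the bonds come at the saddle point? The optimised structure there shows an S5-O4 bond order of 1.58 at the transition state, with a C3-C7 bond order of 1.53 and a C6-C3 bond order of 1.41.

Turning to C7-S5, the saddle point has a C7-S5 bond order of 0.33. The reactant shows C7-S5 of length 1.84 Å at the reactant end, and the saddle point shows C7-S5 of length 2.44 Å at the saddle. The forecast of 2.42 Å for C7-S5 proved 0.02 Å too short.

On the side of O4, the product shows a C6-O4 distance of 1.45 Å in the path's last minimum. The saddle point pairs a C6-O4 bond order of 0.37 in the transition structure with a C6-O4 distance of 1.98 Å in the transition state. The guess of 2.10 Å for C6-O4 turned out 0.12 Å too long. The potential stands in for ωB97M-V with def2-TZVPD. To match DFT on similar steps, the energy of the saddle point was lowered by three tenths of a kcal/mol.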